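How do I read two reactions that share no molecule, each from its drawing through to its last number, and then set them next to each other?

Start with the drawings, the first reaction and then the second: `N[CH:1]([C:2](=O)O)[NH:9][OH:5]>>[H]/[N:9]=[CH:1]\N.O=[C:2](O)[OH:5]` and `C=[C:6](/[CH:4]=[CH:10]\O)[C:13](C)(O)[OH:11]>>C[C:13](O)=[O:11].C=[C:6]=[CH:4][CH2:10]O`. Take them slowly, from left to right, and name every group until no atom is a stranger.

Begin with the first reaction. One small molecule goes in. Its centre is C1, a carbon that carries four different things: a hydrogen, an amino group, the carboxylic acid carbon C2, and the nitrogen N9. That nitrogen carries a hydrogen of its own and the hydroxyl oxygen O5, a hydroxylamine unit hanging on C1. C2 carries a carbonyl oxygen and a hydroxyl group. The four atoms to watch already stand in a chain: O5 on N9, N9 on C1, C1 on C2. Join the two ends of that chain and you have the ring of four atoms that the reacting atoms form at the transition state.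

Now walk round the ring. C2-O5 forms, and the oxygen that sat on nitrogen lands on the carboxyl carbon. N9-O5 breaks. C1-C2 breaks, and the molecule comes apart. C1-N9 rises to a double bond. That makes one bond forming, two breaking and one changing its order. On the right stand two molecules. C1, with its amino group and its hydrogen, and N9, with its hydrogen, make up formamidine. C2 now bears three oxygens, the carbonyl oxygen, its old hydroxyl group and O5, and that is carbonic acid. Count the bonds to hydrogen on the left: two on the amino group, one on C1, one on N9, one on O5, one on the acid group. That gives six, and all six are still there on the right, with O5 keeping its hydrogen throughout the move.

All four changes belong to one step of the calculated path. The level is ωB97M-V/def2-TZVP on geometries from B3LYP-D3(BJ)/def2-SVP in the gas phase throughout; each barrier is counted from the minimum at the reactant end of the path. Temperature 298.15 K; zero-point and thermal terms from a frequency calculation at B3LYP-D3(BJ)/def2-SVP. The barrier of the first reaction, kind by kind, in kcal/mol: 59.8 (electronic energy), 56.8 (with zero-point energy), 56.5 (enthalpy), 57.8 (free energy, harmonic, 1 atm), 57.4 (free energy, low modes after Grimme, 1 M).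

Turn to the second reaction. Again one molecule goes in. Read it from C13, a carbon that carries a methyl group, a hydroxyl group, the oxygen O11 with its hydrogen H11, and C6. That is two hydroxyl groups on one carbon. C6 carries a methylene end through a double bond and is joined by a single bond to C4. C4 is double-bonded to C10, and C10 bears a further hydroxyl group, which makes the carbon part a diene with an enol end. Here the atoms to watch form a chain of six: H11 on O11, O11 on C13, C13 on C6, C6 on C4, C4 on C10. Join H11 to C10 and you have the ring of six atoms of the transition state.

Walk round this ring too. C10-H11 forms, and the hydrogen lands on the far carbon of the chain. O11-H11 breaks. C13-C6 breaks, and this molecule also comes apart. C13-O11 rises to a double bond. C6-C4 rises to a double bond. C10-C4 drops to a single bond. That makes one bond forming, two breaking and three changing their order. On the right, C13 with its methyl group, its old hydroxyl group and O11 is acetic acid. C6 now has a double bond on each side, an allene, and C10 has become a saturated carbon with its hydroxyl group and two hydrogens, the former H11 being one of them. The left side holds ten bonds to hydrogen: two on the methylene end, one on C4, one on C10, one on the hydroxyl group of C10, three on the methyl group, two on the hydroxyl groups of C13.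

The calculation treats all six changes in one step. The second reaction's barrier in kcal/mol: electronic energy 61.3; with zero-point energy 56.3; enthalpy 56.4; free energy (harmonic, 1 atm) 56.2; free energy (low modes after Grimme, 1 M) 56.2.

Each of the two drawings has a single molecule on its left. From 1 atm to 1 M neither free-energy barrier moves: in each reaction one species becomes one saddle point. Apart from the standard state, the last step moves the first reaction's barrier by -0.4 and the second's by 0.0 kcal/mol: the low modes' treatment after Grimme.

Look once more at what the drawings share. In each, one bond forms and two break, and one of the two that break joins carbon to carbon. In each, the right side holds an acid whose central carbon carries a carbonyl oxygen and a hydroxyl group. They part in plenty of ways. The first reaction has two nitrogens and moves an oxygen with its hydrogen across a ring of four atoms. The second reaction has no nitrogen, moves a bare hydrogen across a ring of six atoms, and turns a diene into an allene. Hold the two drawings next to each other and you see that in the second reaction a hydrogen is among the atoms whose bonds form or break, in the first reaction none is; both start from one molecule and end as more than one; the two are paired because their electronic barriers lie within 5.0 kcal/mol, their heavy atoms within three, they share no molecule and are not of one class. In electronic energy the second reaction's barrier is the higher by 1.5 kcal/mol; in free energy (low modes after Grimme, 1 M) the first reaction's is, by 1.2 kcal/mol: the order has turned round. Zero-point energy gives +2.0, the step to enthalpy -0.4, the step to free energy +1.5 and the last step -0.4 kcal/mol to the first reaction's barrier less the second's: in sum +2.7 kcal/mol, from -1.5 kcal/mol in electronic energy to +1.2 kcal/mol in free energy (low modes after Grimme, 1 M); a plus raises the first reaction's barrier against the second's. The largest of the four parts is that of zero-point energy; among pairs of this kind (a hydrogen at the changing bonds in one reaction alone; both from one molecule to more than one) drawn as this one is, computed alike, in which one step leads at all, it is that step in 81 of every 100. With zero-point energy the second reaction's barrier changes by -5.0 and the first reaction's by -3.0 kcal/mol: the lower step, by 2.0 kcal/mol, is the second reaction's.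

O11-H11, the bond that breaks in the second reaction, is the hydroxyl bond on C13, the carbon that ends up in acetic acid. Above 2,500 cm-1 the first reaction has six modes in the reactant and six at the saddle point, the second ten and nine; in both the first count equals the number of bonds to hydrogen atoms; O11-H11, the one bond to hydrogen that breaks in the second reaction, stands beside one such mode that is missing at its saddle point; the first reaction has no bond to hydrogen that breaks and keeps every such mode.

Each drawing holds its bonds to hydrogen and everything else: the modes above 2,500 cm-1 move the first reaction's barrier by 0.0 and the second's by -5.6 kcal/mol: the second reaction's part is the lower by 5.6 kcal/mol; all other modes together move the first's by -3.0 and the second's by +0.6 kcal/mol.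

In our pair the second reaction is the one where H11 travels from O11 to C10, and as in 82 of 100 pairs of this kind, the reaction with a hydrogen among the atoms whose bonds form or break has the lower zero-point step; this share is counted over all pairs of the kind, and asks only which zero-point step is the lower. The modes above 2,500 cm-1 are the stretches of the bonds to hydrogen; in the second reaction the hydrogen whose bond breaks has no such stretch at the saddle point, and that stretch's zero-point energy comes off the barrier; of the 5.6 kcal/mol that the modes above 2,500 cm-1 put between the two zero-point steps, all other modes together take back 3.6 kcal/mol.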